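`C/[CH:1]=[N:3]/[H].CC[C:9](C)=[CH2:6]`

Two bonds have to be made, C9-H1 and C6-H3, and two have to be broken, C1-H1 and N3-H3. The donor of both hydrogen atoms is the imine `C/[CH:1]=[N:3]/[H]`, in which H1 sits on the carbon C1 and H3 on the nitrogen N3. The partner that takes them up is the alkene `CC[C:9](C)=[CH2:6]`, whose double bond joins the methylene end C6 to C9, the carbon that bears a methyl and an ethyl group. As drawn, the bond C1-N3 goes from double to triple, which leaves the nitrile `CC#N`. The bond C9-C6 drops to a single bond, which leaves the alkane `CCC(C)C`. Written out whole, the step is `C/[CH:1]=[N:3]/[H].CC[C:9](C)=[CH2:6]>>C[C:1]#[N:3].CC[CH:9](C)[CH3:6]`.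

At the saddle point the reacting atoms C1, H1, C9, C6, H3 and N3 form a ring of six atoms, so each hydrogen atom passes from one molecule to the other within this ring. The saddle point and the minima on both sides were optimised at B3LYP-D3(BJ)/def2-SVP in the gas phase; every other level named below is a single point on those geometries.

Three things are open. How high is the barrier at the geometry's own level? What does each of the other levels give for it? By how much does each differ from the geometry's own level?

A convention is needed at this point: energies are given in electronic energy at B3LYP-D3(BJ)/def2-SVP in the gas phase, unless something else is named, and a barrier is counted from the separated molecules. For the transfer of the two hydrogen atoms, the barrier in electronic energy above the separated molecules in the gas phase, always with the saddle point and the minima on both sides as optimised at B3LYP-D3(BJ)/def2-SVP, comes to 28.3 kcal/mol at B3LYP-D3(BJ)/def2-SVP, 34.2 kcal/mol at B3LYP/def2-SVP, 37.4 kcal/mol at M06-2X/def2-TZVP and 37.9 kcal/mol at ωB97M-V/def2-TZVP.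

The reaction energy is the second quantity of the step. The geometry's own level yields a reaction energy in electronic energy between the separate, relaxed molecules of the two sides at B3LYP-D3(BJ)/def2-SVP in the gas phase that comes to -18.6 kcal/mol. With the dispersion term left out, the result is a reaction energy in electronic energy between the separate, relaxed molecules of the two sides at B3LYP/def2-SVP//B3LYP-D3(BJ)/def2-SVP in the gas phase that comes to -18.3 kcal/mol. The next single point gives a reaction energy in electronic energy between the separate, relaxed molecules of the two sides at M06-2X/def2-TZVP//B3LYP-D3(BJ)/def2-SVP in the gas phase that comes to -20.7 kcal/mol. The remaining single point gives a reaction energy in electronic energy between the separate, relaxed molecules of the two sides at ωB97M-V/def2-TZVP//B3LYP-D3(BJ)/def2-SVP in the gas phase that comes to -20.1 kcal/mol.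

Now the shifts of the barrier against the geometry's own level, in the same order of levels. As for the dispersion term, at B3LYP-D3(BJ)/def2-SVP, in electronic energy, the D3(BJ) dispersion term lowers the barrier, counted from the separated molecules, by 5.9 kcal/mol. In electronic energy in the gas phase, the change from B3LYP-D3(BJ)/def2-SVP to M06-2X/def2-TZVP//B3LYP-D3(BJ)/def2-SVP raises the barrier, counted from the separated molecules, by 9.1 kcal/mol. In electronic energy in the gas phase, the change from B3LYP-D3(BJ)/def2-SVP to ωB97M-V/def2-TZVP//B3LYP-D3(BJ)/def2-SVP raises the barrier, counted from the separated molecules, by 9.5 kcal/mol.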